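In `CC(=O)[C:8]#[N+:9][O-:2].CC(C)[C:1]#[CH:3]>>CC(=O)[c:8]1[n:9][o:2][cH:3][c:1]1C(C)C` the bonds to be made are C8-C1 and O2-C3. The step drawn here, read from left to right, is a 1,3-dipolar cycloaddition of a nitrile oxide to an alkyne.

Which molecules meet on the left? One is `CC(=O)[C:8]#[N+:9][O-:2]`, the nitrile oxide. Its C8 is triply bonded to N9, which carries the formal positive charge, and O2, singly bonded to N9, carries the formal negative charge. C8 also bears an acetyl group, attached through the carbonyl carbon.

What is the other partner? It is `[CH:3]#[C:1]C(C)C`, a terminal alkyne. C1 and C3 share the triple bond. C3 is the end of the chain and bears one hydrogen, while C1 bears an isopropyl group.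

What stands on the right? The one product is `CC(=O)[c:8]1[n:9][o:2][cH:3][c:1]1C(C)C`, an isoxazole, with a ring of five atoms and no formal charge. N9 and O2 are the ring's neighbouring heteroatoms.

Which drawn bonds are altered? C8-N9 and C1-C3, each triple on the left, are ring bonds on the right. The drawing has no bond that breaks, and both partners end up entirely within the one molecule.

The comparison is of electronic energies in the gas phase; one set of geometries, optimised at B3LYP-D3(BJ)/def2-SVP, serves both levels; reaction energies are differences between the separate, relaxed molecules of the two sides. This step's reaction energy reads -84.2 kcal/mol at B3LYP-D3(BJ)/def2-SVP and -87.0 kcal/mol at ωB97M-V/def2-TZVP: the reaction energy shifts by -2.8 kcal/mol. Among the 231 steps counted for this class, shifts run from -4.5 kcal/mol to -2.6 kcal/mol in eight cases of ten, with a median of -3.5 kcal/mol; this step is among those counted and lies inside that span. With a further step of this class in hand, the class's rule gives that step's reaction energy at ωB97M-V/def2-TZVP as the one at B3LYP-D3(BJ)/def2-SVP less 3.5 kcal/mol; 1.0 kcal/mol is the margin, as far as that span reaches from the median; what the margin covers is the shift's spread among the counted steps, not the error of either level. This step by the rule: -84.2 kcal/mol less 3.5 kcal/mol comes to -87.7 kcal/mol, against -87.0 kcal/mol at ωB97M-V/def2-TZVP, 0.7 kcal/mol away, inside the margin.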